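`N#C[C:2]#[N+:6][O-:4].C1CC[C:5](=[S:1])C1`

Stays the same in both reactions: the partner `[S:1]=[C:5]1CCCC1`, a five-membered carbon ring with C5 double-bonded to sulfur S1, and the reacting chain of C2, N6 and O4 on the other molecule, with a formal plus on N6 and a formal minus on O4. Here is the cyano case with its atom labels: `N#C[C:2]#[N+:6][O-:4].C1CC[C:5](=[S:1])C1>>N#C[C:2]1=[N:6][O:4][C:5]2(CCCC2)[S:1]1`. Reading it, C2-S1 forms, O4-C5 forms, S1-C5 drops to a single bond, C2-N6 drops from a triple to a double bond, and a new ring closes through S1, C2, N6, O4 and C5. C5 ends up shared by both rings.

What changes is one group, the one on C2: cyano in that drawing, cyclopropyl in `[O-:4][N+:6]#[C:2]C1CC1`. The group stands directly on an atom that gets a new bond, C2-S1.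

Two questions to carry along. What does the swap do to the barrier? What happens at C2 and S1, the two ends of that new bond, as the molecules meet?

Convention for these notes: unless the sentence names something else, read every energy as electronic energy at ωB97M-V/def2-TZVP on geometries from B3LYP-D3(BJ)/def2-SVP in the gas phase and every barrier as measured from the separated molecules. For the swap itself, going from the cyclopropyl member to the cyano member raises the barrier in electronic energy above the separated molecules at ωB97M-V/def2-TZVP//B3LYP-D3(BJ)/def2-SVP in the gas phase by 3.7 kcal/mol, from 2.9 kcal/mol to 6.6 kcal/mol.

Now the two transition states. A note on the quantities ahead: bond orders are Wiberg bond orders in the IAO basis and charges are IAO charges, at B3LYP-D3(BJ)/def2-SVP. The transition state is early in both members. The two members are about the same in the mean share of their change in bond order that the two forming bonds have made and the charge on C5, all at the transition state.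

C2-S1 is the bond at the changed atom. O4-C5 closes the ring at the other end. How do these two stand against each other? C2-S1 and O4-C5 are about equally far along at the transition state of the cyclopropyl member. And how evenly do the bonds change in each member? The synchronicity at the transition state of the cyclopropyl member, 0.96, is larger than that at the transition state of the cyano member, 0.68.

Both steps end in the closed ring, and the reaction energy in electronic energy between the separate, relaxed molecules of the two sides at ωB97M-V/def2-TZVP//B3LYP-D3(BJ)/def2-SVP in the gas phase for the cyclopropyl member, -47.1 kcal/mol, and that for the cyano member, -46.9 kcal/mol, are about the same. One more look at the two barriers: the barrier in electronic energy above the separated molecules at B3LYP-D3(BJ)/def2-SVP in the gas phase for the cyano member, 2.8 kcal/mol, is higher than that for the cyclopropyl member, -1.6 kcal/mol.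

Then the charges, atom by atom, starting where the group sits. At the changed atom itself, the charge on C2 at the transition state of the cyclopropyl member, 0.06 e, is more positive than that at the transition state of the cyano member, -0.02 e. O4 belongs to the other new bond, and there the charge on O4 at the transition state of the cyclopropyl member, -0.35 e, is more negative than that at the transition state of the cyano member, -0.31 e. S1 is the atom that meets C2, and for it the charge on S1 at the transition state of the cyano member, 0.01 e, is more positive than that at the transition state of the cyclopropyl member, -0.13 e.

Does the charge on S1 go along with the barrier here?

In this pair the lower barrier in electronic energy above the separated molecules at ωB97M-V/def2-TZVP//B3LYP-D3(BJ)/def2-SVP in the gas phase goes with the more negative charge on S1 at the transition state.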